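At the saddle point of `N[O:9][C:6](N)=O.C[CH:8]=[CH2:3]>>C[C@H:8]([O:9]N)[CH2:3][C:6](N)=O`, four atoms form the ring in which the bonds change: C3, C6, O9 and C8.

Which bonds are these? In `N[O:9][C:6](N)=O` the carbonyl carbon C6 carries O9, and O9 carries an amino group; a second amino group stands on C6. In `[CH2:3]=[CH:8]C` the double bond joins the methylene end C3 to C8, which bears the methyl group. Reading the two sides of the drawing against each other: C3-C6 forms, C8-O9 forms, C6-O9 breaks, and C8-C3 drops to a single bond. The product `C[C@@H:8]([CH2:3][C:6](N)=O)[O:9]N` keeps the carbonyl oxygen on C6 and the amino group on O9.

Where does the geometry of this step come from? The saddle point and the minima on both sides were optimised at B3LYP-D3(BJ)/def2-SVP, and every other level named below is a single point on those geometries. Barriers are counted from the separated molecules; unless something else is named they are given in electronic energy, in the gas phase, at B3LYP-D3(BJ)/def2-SVP.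

What does leaving the geometry's own level do to the barrier of this step? The dispersion term comes first. At B3LYP-D3(BJ)/def2-SVP, in electronic energy, the D3(BJ) dispersion term lowers the barrier, counted from the separated molecules, by 5.8 kcal/mol. Next comes the other single point. In electronic energy in the gas phase, the change from B3LYP-D3(BJ)/def2-SVP to M06-2X/def2-TZVP//B3LYP-D3(BJ)/def2-SVP raises the barrier, counted from the separated molecules, by 8.6 kcal/mol.

How high is the barrier itself at each of these levels? Taking the geometry's own level first, the barrier in electronic energy above the separated molecules in the gas phase, always with the saddle point and the minima on both sides as optimised at B3LYP-D3(BJ)/def2-SVP, comes to 50.8 kcal/mol at B3LYP-D3(BJ)/def2-SVP, 56.6 kcal/mol at B3LYP/def2-SVP and 59.4 kcal/mol at M06-2X/def2-TZVP.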